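How far along its path does the saddle point of this step lie, and where does that stand among steps of its kind?

Start at the reactant end of the path, before any bond has started to change, and read the reaction as drawn: `C/[CH:3]=[CH:6]/[CH2:1][CH2:5]/[CH:2]=[CH:8]/c1ccccc1>>C[C@H:3]([CH:6]=[CH2:1])[C@H:8](c1ccccc1)[CH:2]=[CH2:5]`. As drawn, from left to right, this step is a Cope rearrangement.

The reactant is an open chain of seven carbon atoms with a phenyl group at one end and a methyl group at the other, and both of its double bonds are drawn trans. Walk along it from the methyl end. The methyl group sits on C3, and C3 is joined by a double bond to C6. C6 is bonded to the methylene carbon C1, and C1 to the methylene carbon C5. C5 is bonded to C2, and C2 is joined by a double bond to C8, which carries the phenyl group.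

Six labelled atoms take part: C3, C6, C1, C5, C2 and C8. Of these, C3 and C8 are the two that carry a substituent, methyl on C3 and phenyl on C8, while C6 and C2 each bear one hydrogen and C1 and C5 bear two hydrogens each.

Now read off what has to change. One bond forms, C3-C8, and it joins the two substituted carbons. One bond breaks, C1-C5, the bond between the two methylene carbons. The double bonds move as well: C3-C6 drops to a single bond and C2-C8 drops to a single bond, while C6-C1 rises to a double bond and C5-C2 rises to a double bond.

The product is again an open chain, with its double bonds now at the two ends. C3 bears the methyl group, one hydrogen and a vinyl group made of C6 and C1. C8 bears the phenyl group, one hydrogen and a vinyl group made of C2 and C5. In the reactant the phenyl group stands directly on a double bond; in the product it stands on a saturated carbon, and C3 and C8 are drawn as two adjacent stereocentres.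

The calculation followed the path from the saddle point down to both ends. At that saddle point the six reacting atoms form a ring of six atoms, a chair.

Counted from the minimum at the reactant end of the path, the energies are electronic, at B3LYP-D3(BJ)/def2-SVP in the gas phase; how far a bond has come is measured by the share made of its change in Wiberg bond order from end to end of the path. The step has a barrier of 33.6 kcal/mol and a reaction energy of +7.9 kcal/mol. The saddle point in numbers: C3-C8 2.16 Å (bond order 0.43) and C1-C5 2.25 Å (bond order 0.35). On the mean the two forming and breaking bonds have come 55% of their way at the saddle point; the 509 steps of its class computed alike show a median of 49%, eight of ten between 47% and 53%: this step lies over the upper end of that span. Up to a reaction energy of -2.0 kcal/mol, their median, these steps make up the half with the lower reaction energies, with saddle points at a median of 48%; the other half at 50%: in this class the bonds have come less far at the saddle points of the steps with the lower reaction energies; this step is of the half with the higher reaction energies. Three classes computed alike, in the order of their median reaction energies, each with that median and with the median of how far the bonds have come at its saddle points: 205 steps of the kind a 1,3-dipolar cycloaddition of a nitrile sulfide to an alkyne: -75.4 kcal/mol, 18%; 43 steps of the kind a 4 pi electrocyclic ring closure of a pentadienyl cation: -19.5 kcal/mol, 29%; this step's own class, 509 steps: -2.0 kcal/mol, 49%.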